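I start with the step as drawn: `CC(=O)/[CH:2]=[N+:7](/C)[O-:1].c1coc([C:3]#[CH:4])c1>>CC(=O)[C@H:2]1[N:7](C)[O:1][CH:4]=[C:3]1c1ccco1`. C2 carries an acetyl group and a hydrogen, and it is double-bonded to N7. N7 carries a methyl group and O1, with a positive charge on N7 and a negative charge on O1. C3 carries a furan ring. C4 carries only a hydrogen.

The step drawn here, read from left to right, is a 1,3-dipolar cycloaddition of a nitrone to an alkyne.

Two bonds must form: C2-C3 and O1-C4. C2-N7 drops to a single bond, and C3-C4 drops from a triple to a double bond. At the transition state the reacting atoms form a ring of five, and the carbonyl group on C2 is s-trans.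

What would the structures lead one to expect? The forecaster reasoned that the acetyl group would tighten the match between dipole and alkyne. It reasoned that the linear alkyne would distort as both new bonds formed. It also expected the nitrone to bend. For the reaction energy, the forecaster reasoned that two pi bonds would become two sigma bonds. It expected the weak nitrogen-oxygen bond and the partly lost furyl conjugation to count against that. It expected an exothermic step all the same.

Now I fix the convention. Energies are given in electronic energy at ωB97M-V/def2-TZVP//B3LYP-D3(BJ)/def2-SVP in the gas phase and a barrier is counted from the separated molecules, unless something else is named.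

I commit to the first number. The calculation gives a 10.9 kcal/mol barrier in electronic energy above the separated molecules at ωB97M-V/def2-TZVP//B3LYP-D3(BJ)/def2-SVP in the gas phase. The blind forecast of 13.5 kcal/mol for the barrier in electronic energy above the separated molecules at ωB97M-V/def2-TZVP//B3LYP-D3(BJ)/def2-SVP in the gas phase proved 2.6 kcal/mol too high.

I move on to the other kinds of energy. Zero-point energy is the vibrational energy a molecule keeps even at absolute zero. With that term I get an 11.7 kcal/mol barrier in electronic energy with zero-point energy above the separated molecules at ωB97M-V/def2-TZVP//B3LYP-D3(BJ)/def2-SVP in the gas phase. Next I write down an 11.4 kcal/mol barrier in enthalpy above the separated molecules at ωB97M-V/def2-TZVP//B3LYP-D3(BJ)/def2-SVP in the gas phase. Then I reach a 24.5 kcal/mol barrier in free energy (harmonic, 1 atm) above the separated molecules at ωB97M-V/def2-TZVP//B3LYP-D3(BJ)/def2-SVP in the gas phase. Now the low modes: I take a 25.4 kcal/mol barrier in free energy (low modes after Grimme, 1 atm) above the separated molecules at ωB97M-V/def2-TZVP//B3LYP-D3(BJ)/def2-SVP in the gas phase.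

The standard state comes last. I note a 22.6 kcal/mol barrier in free energy (harmonic, 1 M) above the separated molecules at ωB97M-V/def2-TZVP//B3LYP-D3(BJ)/def2-SVP in the gas phase. Beside it stands a 23.5 kcal/mol barrier in free energy (low modes after Grimme, 1 M) above the separated molecules at ωB97M-V/def2-TZVP//B3LYP-D3(BJ)/def2-SVP in the gas phase.

Now I keep the geometries and swap the method. With the saddle point and the minima on both sides kept as optimised at B3LYP-D3(BJ)/def2-SVP, the barrier in electronic energy above the separated molecules in the gas phase comes to 7.0 kcal/mol at B3LYP-D3(BJ)/def2-SVP, 7.9 kcal/mol at M06-2X/6-31G(d), 12.5 kcal/mol at ωB97X-D/6-311+G(d,p) and 10.9 kcal/mol at ωB97M-V/def2-TZVP.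

I check two of these against the method that made the geometries. From B3LYP-D3(BJ)/def2-SVP to M06-2X/6-31G(d)//B3LYP-D3(BJ)/def2-SVP the barrier, counted from the separated molecules, moves by 0.9 kcal/mol: the two values count as about the same; both barriers are in electronic energy in the gas phase. From B3LYP-D3(BJ)/def2-SVP to ωB97X-D/6-311+G(d,p)//B3LYP-D3(BJ)/def2-SVP the barrier, counted from the separated molecules, rises by 5.5 kcal/mol; both barriers are in electronic energy in the gas phase.

Where does the step lead? The path ends with a -43.4 kcal/mol reaction energy in electronic energy between the minima at the two ends of the path at ωB97M-V/def2-TZVP//B3LYP-D3(BJ)/def2-SVP in the gas phase. The geometry's own method gives a -38.9 kcal/mol reaction energy in electronic energy between the minima at the two ends of the path at B3LYP-D3(BJ)/def2-SVP in the gas phase. The separated molecules give a -52.5 kcal/mol reaction energy in electronic energy between the separate, relaxed molecules of the two sides at ωB97M-V/def2-TZVP//B3LYP-D3(BJ)/def2-SVP in the gas phase. The blind forecast of -42.0 kcal/mol for the reaction energy in electronic energy between the separate, relaxed molecules of the two sides at ωB97M-V/def2-TZVP//B3LYP-D3(BJ)/def2-SVP in the gas phase proved 10.5 kcal/mol too high.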